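Exam question: trace the step `COC(=O)[CH-:9][S@+:7](C)[CH2:4][C:3](Br)=[CH2:2]>>COC(=O)[C@@H:9]([CH2:2][C:3](Br)=[CH2:4])[S:7]C` along its path and state its barrier.

Answer. On the left, C9 bears the ester group, one hydrogen and the negative charge, and it is bonded to S7. S7 carries the positive charge and a methyl group, and its third bond goes to C4. C4 is a methylene carbon attached to C3, and C3 bears the bromine and a double bond to the methylene end C2. On the right, C9 still bears the ester group and one hydrogen and is still bonded to S7, which is now neutral. C9 has a new neighbour, C2, and C3 now has its double bond to C4. Neither the methyl group on S7 nor the bromine on C3 changes its partner. The chain C9, S7, C4, C3, C2 holds five atoms, and the new bond joins its two ends. As drawn, C2-C9 forms and C4-S7 breaks. In the same step C3-C4 rises to a double bond and C2-C3 drops to a single bond.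

As drawn, from left to right, this step is a [2,3]-sigmatropic rearrangement of an allylic sulfonium or ammonium ylide.

Now the path. By bond order is meant the Wiberg bond order in the IAO basis. What follows is electronic energy at B3LYP-D3(BJ)/def2-SVP in the gas phase wherever nothing else is named, with each barrier counted from the minimum at the reactant end of the path.

Take C2-C9 and C4-S7 on the way up: at 26% of the stretch of the path in which the bonds change the electronic energy at B3LYP-D3(BJ)/def2-SVP in the gas phase is 5.3 kcal/mol above the minimum at the reactant end of the path, with C2-C9 at 2.90 Å (bond order 0.08), C4-S7 at 2.11 Å (0.59).

Where does the transition state lie? The transition state comes at 46% of the stretch of the path in which the bonds change.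

How high is that transition state? The calculation gives a barrier in electronic energy above the minimum at the reactant end of the path at B3LYP-D3(BJ)/def2-SVP in the gas phase that comes to 7.5 kcal/mol. Beside it stands a barrier in electronic energy above the minimum at the reactant end of the path at ωB97M-V/def2-TZVP//B3LYP-D3(BJ)/def2-SVP in the gas phase that comes to 16.1 kcal/mol.

How far have the two bonds come at the transition state? The two forming and breaking bonds have made 37% of their change in bond order at the transition state, on average: by that measure (under 40% early, over 60% late) it is early; where it lies on the way, in per cent of the stretch, is another measure.

And which of C2-C9 and C4-S7 has come further there? C4-S7 is further along than C2-C9 at the transition state.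

Do the two bonds change together or one after the other? Along the path C2-C9 lags behind C4-S7. In numbers, C4-S7 is half changed at 44% of the stretch of the path in which the bonds change, and C2-C9 is half changed at 66% of that stretch.

Turning again to C2-C9 and C4-S7, at 50% of the stretch of the path in which the bonds change the electronic energy at B3LYP-D3(BJ)/def2-SVP in the gas phase is 7.4 kcal/mol above the minimum at the reactant end of the path, with C2-C9 at 2.53 Å (bond order 0.26), C4-S7 at 2.42 Å (0.34). At 50% of that stretch the path is not yet at its end: the energy there lies 44.8 kcal/mol above the minimum at the product end of the path. The calculation puts the whole step at a reaction energy of -37.4 kcal/mol in electronic energy between the minima at the two ends of the path at B3LYP-D3(BJ)/def2-SVP in the gas phase.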